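How high is the barrier of this step, and which numbers may carry that name? As drawn in `C1CC1[C@@H](n1c2[n:3]ccc(c2nc1CC)-c1c(C)nc(OC)cc1)C.[CH3:9][Br:7]>>c12c(nc(n2[C@H](C2CC2)C)CC)c(-c2c(C)nc(cc2)OC)cc[n+:3]1[CH3:9].[Br-:7]`, N3 is a ring nitrogen with no substituent, bonded to a ring carbon that bears hydrogen and to a fusion carbon. That fusion carbon is bonded to the ring nitrogen that bears a carbon carrying a methyl group and a cyclopropyl group. C9 carries three hydrogens and Br7. N3-C9 forms and C9-Br7 breaks. In the product N3 has a formal positive charge, and bromide stands as a separate anion. The drawing shows a substitution of halide by a pyridine-type nitrogen.

How high does the saddle point stand? Does that number stay the same in another kind of energy? From which zero is it counted? For the numbers, the measure is gas-phase electronic energy, from the separate molecules, except where stated. Coordinates and energies were obtained with the neural network potential OrbMol v2. This step has a barrier that comes to 30.1 kcal/mol above the isolated molecules, in electronic energy. The barrier comes from one starting conformer.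

In the treatment of low modes after Grimme, the entropy of each vibration lies between that of a harmonic oscillator and that of a free rotor, the softer the vibration the closer to the rotor, while zero-point energy and enthalpy stay harmonic. What does free energy make of this barrier? Free energy (1 atm, 298 K, low modes after Grimme) instead of electronic energy raises the barrier from the separated molecules by 12.9 kcal/mol. The step then has a barrier that comes to 43.0 kcal/mol above the separated molecules, in free energy.

From where else can the barrier be counted? The two partners offer a second zero. There this step has a barrier that comes to 34.5 kcal/mol above the two partners' complex, in electronic energy. The electronic barrier is 4.4 kcal/mol higher from the two partners' complex than from the separated molecules. The matching free-energy figure is a barrier that comes to 36.5 kcal/mol above the complex of both partners, in free energy. The potential stands in for ωB97M-V/def2-TZVPD.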